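How far does the barrier of one saddle point differ when I take it to other levels of theory?

Begin with the ring of atoms in which the bonds change, and read it off the step as drawn, `O=C[C:7]([CH:8]=[CH2:3])=[CH2:6].Fc1cccc(C[CH:5]=[O:1])c1>>O=C[C:7]1=[CH:8][CH2:3][C@H:5](Cc2cccc(F)c2)[O:1][CH2:6]1`. At the saddle point the reacting atoms C3, C8, C7, C6, O1 and C5 form a ring of six atoms, and the shape of this transition state is exo. The step drawn here, read from left to right, is a hetero-Diels-Alder reaction of a diene with a heterodienophile.

On the left stands the diene `[CH2:3]=[CH:8][C:7](=[CH2:6])C=O`, with its methylene ends C3 and C6 and an aldehyde group on C7. Its partner, the heterodienophile `[O:1]=[CH:5]Cc1cccc(F)c1`, brings the carbon-oxygen double bond C5-O1, and C5 carries a methylene group joined to a fluorinated benzene ring. Two bonds form: C3-C5 and C6-O1. C5-O1 drops to a single bond. C3-C8 drops to a single bond, C7-C6 drops to a single bond, and C8-C7 rises to a double bond. The product `O=C[C:7]1=[CH:8][CH2:3][C@H:5](Cc2cccc(F)c2)[O:1][CH2:6]1` is a six-membered ring containing O1, and the aldehyde group stays on C7.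

The saddle point and the minima on both sides were optimised at B3LYP-D3(BJ)/def2-SVP, and every other level here is a single point on those geometries. How high is the barrier at each level? What reaction energy does each level give? How far does each barrier stand from the value at the geometry's own level?

The level is B3LYP-D3(BJ)/def2-SVP in the gas phase, the energies are given in electronic energy and a barrier is counted from the separated molecules, unless something else is named. The calculation starts us with a 14.8 kcal/mol barrier in electronic energy above the separated molecules at B3LYP-D3(BJ)/def2-SVP in the gas phase.

Now take the single points one by one. The first of them gives a 23.4 kcal/mol barrier in electronic energy above the separated molecules at B3LYP/6-31G(d)//B3LYP-D3(BJ)/def2-SVP in the gas phase. Next comes an 18.9 kcal/mol barrier in electronic energy above the separated molecules at B3LYP-D3(BJ)/def2-TZVP//B3LYP-D3(BJ)/def2-SVP in the gas phase. The third entry is a 15.7 kcal/mol barrier in electronic energy above the separated molecules at PBE0-D3(BJ)/def2-TZVP//B3LYP-D3(BJ)/def2-SVP in the gas phase. After it stands a 20.6 kcal/mol barrier in electronic energy above the separated molecules at M06-2X/def2-TZVP//B3LYP-D3(BJ)/def2-SVP in the gas phase. The row closes with an 18.4 kcal/mol barrier in electronic energy above the separated molecules at ωB97X-D/def2-SVP//B3LYP-D3(BJ)/def2-SVP in the gas phase.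

Now the two ends of the step, product against reactants. The geometry's own level has a reaction energy that comes to -32.6 kcal/mol in electronic energy between the separate, relaxed molecules of the two sides at B3LYP-D3(BJ)/def2-SVP in the gas phase. In the same order of single points, the row opens with a reaction energy that comes to -25.4 kcal/mol in electronic energy between the separate, relaxed molecules of the two sides at B3LYP/6-31G(d)//B3LYP-D3(BJ)/def2-SVP in the gas phase. Second stands a reaction energy that comes to -25.4 kcal/mol in electronic energy between the separate, relaxed molecules of the two sides at B3LYP-D3(BJ)/def2-TZVP//B3LYP-D3(BJ)/def2-SVP in the gas phase. Third stands a reaction energy that comes to -35.8 kcal/mol in electronic energy between the separate, relaxed molecules of the two sides at PBE0-D3(BJ)/def2-TZVP//B3LYP-D3(BJ)/def2-SVP in the gas phase. Fourth stands a reaction energy that comes to -32.8 kcal/mol in electronic energy between the separate, relaxed molecules of the two sides at M06-2X/def2-TZVP//B3LYP-D3(BJ)/def2-SVP in the gas phase. Fifth stands a reaction energy that comes to -38.0 kcal/mol in electronic energy between the separate, relaxed molecules of the two sides at ωB97X-D/def2-SVP//B3LYP-D3(BJ)/def2-SVP in the gas phase.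

Return to the barrier and set each single point beside the value at the geometry's own level, keeping the same order. For the first, going from B3LYP-D3(BJ)/def2-SVP to B3LYP/6-31G(d)//B3LYP-D3(BJ)/def2-SVP, in electronic energy in the gas phase, raises the barrier, counted from the separated molecules, by 8.6 kcal/mol. For the second, going from B3LYP-D3(BJ)/def2-SVP to B3LYP-D3(BJ)/def2-TZVP//B3LYP-D3(BJ)/def2-SVP, in electronic energy in the gas phase, raises the barrier, counted from the separated molecules, by 4.1 kcal/mol. For the third, going from B3LYP-D3(BJ)/def2-SVP to PBE0-D3(BJ)/def2-TZVP//B3LYP-D3(BJ)/def2-SVP, in electronic energy in the gas phase, moves the barrier, counted from the separated molecules, by 0.9 kcal/mol: the two values count as about the same. For the fourth, going from B3LYP-D3(BJ)/def2-SVP to M06-2X/def2-TZVP//B3LYP-D3(BJ)/def2-SVP, in electronic energy in the gas phase, raises the barrier, counted from the separated molecules, by 5.8 kcal/mol. For the fifth, going from B3LYP-D3(BJ)/def2-SVP to ωB97X-D/def2-SVP//B3LYP-D3(BJ)/def2-SVP, in electronic energy in the gas phase, raises the barrier, counted from the separated molecules, by 3.6 kcal/mol.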